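Take a look at this step with me, and keep your eye on what sits at each reacting atom: `C[c:5]1[cH:2][cH:1]c(=O)o[cH:6]1.c1coc([C:9]#[CH:7])n1>>C[C:5]1=[CH:2][C@H:1]2C(=O)O[C@@H:6]1[C:9](c1ncco1)=[CH:7]2`. The step drawn here, read from left to right, is a Diels-Alder reaction of a 2-pyrone with an alkyne.

What do you find on the pyrone? It is a six-membered ring holding one oxygen atom and a carbonyl group. C1 carries one hydrogen and stands next to the carbonyl carbon. C6 carries one hydrogen and stands next to the ring oxygen. The path around the ring from C1 to C6 runs through C2, which carries a hydrogen, and C5, which carries the methyl group and is bonded to C6. And on the alkyne? C7 is the terminal carbon and carries one hydrogen. C9 carries the oxazole ring, attached through the ring carbon that lies between its oxygen and its nitrogen.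

Which bonds change? Two bonds form: C1-C7 and C6-C9. So the terminal alkyne carbon joins the pyrone at the carbon beside the carbonyl group, and the alkyne carbon with the oxazole ring joins it at the carbon beside the ring oxygen. Write the pyrone with localised bonds and you see double bonds at C1-C2 and C5-C6, with a single bond at C2-C5. C1-C2 drops to a single bond, C5-C6 drops to a single bond, and C2-C5 rises to a double bond. The triple bond C7-C9 becomes a double bond.

What is new in the product? C1 and C6 are now bridgeheads, each with one hydrogen, joined by three bridges: the carbonyl group with the ring oxygen, the C2-C5 double bond with its methyl group on C5, and the C7-C9 double bond with the oxazole ring on C9.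

B3LYP-D3(BJ)/def2-SVP, gas phase, for energies, geometries and harmonic frequencies alike; in this class two molecules meet at the saddle point, and both barriers count from the separated molecules. Vibrations keep half a quantum each even at absolute zero: the zero-point energy; its change on the way to the saddle point goes into the barrier. 13.8 kcal/mol in electronic energy, 14.6 kcal/mol with zero-point energy: a correction of +0.8 kcal/mol. 157 reactions of the class are counted: their median correction is +0.7 kcal/mol, and four of five run from +0.5 kcal/mol to +1.0 kcal/mol. For a further reaction of the class: its electronic barrier plus 0.7 kcal/mol, margin 0.3 kcal/mol: enough in at least four of five counted reactions. For this reaction the sum is 14.5 kcal/mol, the computed barrier 14.6 kcal/mol: a gap of 0.1 kcal/mol, inside the margin.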